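I start at the reactant end, with every bond still as drawn. The molecule is `C[Si](C)(C)C/[C:6](=[CH:7]/[CH:5]=[CH2:1])[CH:4]=[CH2:9]`. I read the chain. C1 is a terminal methylene carbon, double-bonded to C5. C5 is singly bonded to C7. C7 is double-bonded to C6. C6 carries the methylene group that holds the trimethylsilyl group, and it also carries C4. C4 is double-bonded to C9, the other terminal methylene carbon. Three double bonds in a row, six carbons, two open ends.

Now the product, `C[Si](C)(C)C[C:6]1=[CH:4][CH2:9][CH2:1][CH:5]=[CH:7]1`. It has a six-membered ring. I compare the two drawings bond by bond. C1-C9 forms; that is the one new bond, and it joins the two chain ends. C1-C5 drops to a single bond. C4-C9 drops to a single bond. C7-C6 drops to a single bond. C5-C7 rises to a double bond. C6-C4 rises to a double bond. The silicon-bearing side chain on C6 is the same in both drawings. I leave it alone.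

My questions are these. How high is the barrier? Where along the path does the transition state lie? How far has the new bond come on either side of it? Does the path show one stage or several?

I need conventions before I take any number. For the bonds, by bond order is meant the Wiberg bond order in the IAO basis, by charge the IAO charge. For the energies, barriers are counted from the minimum at the reactant end of the path; unless something else is named they are given in electronic energy, in the gas phase, at B3LYP-D3(BJ)/def2-SVP.

I begin with the gap between the two methylene ends, where the stretch of bond changes opens. In the calculation, at 2% of the stretch of the path in which the bonds change the electronic energy at B3LYP-D3(BJ)/def2-SVP in the gas phase is 6.3 kcal/mol above the minimum at the reactant end of the path, with C1-C9 at 2.82 Å (bond order 0.06). I note the separation and move on.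

Next I want the top of the path. Where is it? As located on the computed path, the transition state comes at 49% of the stretch of the path in which the bonds change. On its character, judged by how far the bond changes have come, the transition state is central. What about the new bond itself? Followed by its bond order, C1-C9 reaches half of its change at 55% of the stretch of the path in which the bonds change.

Then the shape of the profile. Are there any stops on the way? The path runs in one stage.

Now I look beyond the top, toward the ring. The thing to watch is again the distance between the two former chain ends, and the bond order that goes with it. On the product side, at 74% of the stretch of the path in which the bonds change the electronic energy at B3LYP-D3(BJ)/def2-SVP in the gas phase is 9.2 kcal/mol above the minimum at the reactant end of the path, with C1-C9 at 1.98 Å (bond order 0.80).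

The height remains. The optimised path has a 19.1 kcal/mol barrier in electronic energy above the minimum at the reactant end of the path at B3LYP-D3(BJ)/def2-SVP in the gas phase. On the same geometries, the second method yields a 22.9 kcal/mol barrier in electronic energy above the minimum at the reactant end of the path at ωB97M-V/def2-TZVP//B3LYP-D3(BJ)/def2-SVP in the gas phase.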